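Which bonds have to be made and broken on the way across `c1ccc([CH:8]=[N+:7]=[N-:6])cc1.FC(F)(F)[C:5]#[N:1]>>FC(F)(F)[C:5]1=[N:1][N:6]=[N:7][C@@H:8]1c1ccccc1`?

C8-C5 and N6-N1 are the two bonds that have to be made, and the drawing shows no bond that breaks. As drawn, from left to right, this step is a 1,3-dipolar cycloaddition of a diazo compound to a nitrile.

The left side holds two separate molecules. One of them, `[N-:6]=[N+:7]=[CH:8]c1ccccc1`, is phenyldiazomethane: a chain of three atoms, C8, N7 and N6, with a double bond from C8 to N7 and another from N7 to N6. N7 carries a formal plus charge and N6, the end of the chain, a formal minus charge. C8 bears one hydrogen and a phenyl ring. The other molecule, `[N:1]#[C:5]C(F)(F)F`, is trifluoroacetonitrile: C5 is triply bonded to N1 and also bears a trifluoromethyl group, while N1 is the end atom of that molecule and carries nothing else.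

The right side holds one molecule, `FC(F)(F)[C:5]1=[N:1][N:6]=[N:7][C@@H:8]1c1ccccc1`, built on a ring of five atoms, which run C5, N1, N6, N7, C8 and back to C5. C8-N7 drops to a single bond, and C5-N1 drops to a double bond. The product as drawn carries no formal charge on any atom. C8 is now a stereocentre, drawn with one defined configuration, and its four partners are C5, N7, the hydrogen and the phenyl ring. The left side as drawn has no stereocentre.

By reaction energy is meant the difference between the separate, relaxed molecules of the two sides; only the level of the energy changes: the geometries are those of B3LYP-D3(BJ)/def2-SVP; the energies are electronic, in the gas phase. This step's reaction energy reads -14.3 kcal/mol at B3LYP-D3(BJ)/def2-SVP and -10.4 kcal/mol at B3LYP-D3(BJ)/def2-TZVP; the shift is +3.9 kcal/mol. For this class (63 counted steps), the shift has its median at +4.6 kcal/mol; +3.6 kcal/mol to +6.5 kcal/mol holds eight of ten; this step, one of those counted, lies inside that span. Given a further step of the class, its reaction energy at B3LYP-D3(BJ)/def2-SVP plus 4.6 kcal/mol stands for the one at B3LYP-D3(BJ)/def2-TZVP, give or take 1.9 kcal/mol, that span's farthest reach from its median; the margin is on the shift between the two levels alone, not on how accurate either level is. Worked on this step, -14.3 kcal/mol plus 4.6 kcal/mol makes -9.7 kcal/mol; at B3LYP-D3(BJ)/def2-TZVP the calculation gives -10.4 kcal/mol; 0.7 kcal/mol apart, inside the margin. On the same geometries the more reliable ωB97M-V/def2-TZVP gives this step a reaction energy of -19.4 kcal/mol.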